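`CC(C)/[CH:4]=[S+:2]/[O-:5].C[C:9](C(F)(F)F)=[CH2:6]>>CC(C)[C@@H:4]1[S:2][O:5][CH2:6][C@@:9]1(C)C(F)(F)F`

`CC(C)/[CH:4]=[S+:2]/[O-:5].C[C:9](C1CC1)=[CH2:6]>>CC(C)[C@@H:4]1[S:2][O:5][CH2:6][C@@:9]1(C)C1CC1`

Taken from left to right as drawn, the one reaction is a 1,3-dipolar cycloaddition of a sulfine (a thiocarbonyl oxide) to an alkene and so is the other.

Same in both: the left-hand side holds one sulfine, with C4 bearing a hydrogen and an isopropyl group and joined to S2, and S2 joined to O5, plus one alkene whose C6 is a methylene end and whose C9 bears a methyl group. As drawn on the left, S2 carries a positive formal charge and O5 a negative one. The right-hand side of each reaction is a single uncharged molecule with a ring of five atoms: C4, S2, O5, C6, C9. New on the right: two bonds, C4-C9 and O5-C6. These join the sulfine's carbon end to C9 and its oxygen end to C6. C4-S2 drops to a single bond, and so does C9-C6. Neither connection is gone: both atom pairs remain bonded in the ring. The one changed group is on C9: the trifluoromethyl member has a trifluoromethyl group there, the cyclopropyl member a cyclopropyl group. On the left it is on an alkene carbon, at one end of C9-C6. On the right it is on ring atom C9, directly on an atom of the new C4-C9 bond, with C4 and C6 as neighbours.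

Lower means more negative or less positive, and a lower member is named only where the two differ by more than 1.0 kcal/mol; one definition serves both members: right-hand side less left-hand side, taken between the separate, relaxed molecules of the two sides; reactants and products keep their gas-phase structures, and the solvent model is applied to these in a single-point calculation; the level B3LYP-D3(BJ)/def2-SVP and electronic energy are common to the four reaction energies. In the gas phase, -41.8 kcal/mol is computed as the reaction energy of the trifluoromethyl member, -40.1 kcal/mol as that of the cyclopropyl member; the trifluoromethyl member's reaction energy is the lower of the two, by 1.7 kcal/mol. In a conductor-like polarizable continuum model of acetonitrile the trifluoromethyl member shows a reaction energy of -38.0 kcal/mol, the cyclopropyl member one of -37.2 kcal/mol: too close to call, the difference being 0.8 kcal/mol. The difference, the cyclopropyl member's reaction energy less the trifluoromethyl member's, is itself a reaction energy: that of a formal exchange, the cyclopropyl member's reaction run forwards and the trifluoromethyl member's run backwards. The trifluoromethyl member's reaction energy shifts by +3.8 kcal/mol between the gas phase and the conductor-like model of acetonitrile; the cyclopropyl member's shifts by +2.9 kcal/mol; with its sign, the difference is +1.7 kcal/mol before and +0.8 kcal/mol after the change, 0.9 kcal/mol apart. For this class the count runs over 480 pairs, which draw on 376 reactions: one reaction energy shifts by 3.4 kcal/mol and a pair's difference by 0.6 kcal/mol (median sizes); in eight pairs out of ten the difference changes by 1.1 kcal/mol at most; 374 pairs can be ranked in the gas phase, and in the conductor-like model of acetonitrile the ranking is unchanged in 338, reversed in none and lost, as too close, in 36; this pair was itself counted. If the pair is a new one of this class, the difference in the conductor-like model of acetonitrile can be put equal to the one in the gas phase, a rule that is off by 1.1 kcal/mol or less eight times out of ten; in 338 of the 374 ranked pairs the lower member stays the same; the 0.6 kcal/mol of a difference compares with 3.4 kcal/mol for a reaction energy on its own: at least double; agreement between the two settings is counted; the accuracy of the continuum model is a separate matter. Carried over unchanged, this pair's difference would be off by 0.9 kcal/mol, within the 1.1 kcal/mol allowed; the trifluoromethyl member lies lower in the gas phase, while in the conductor-like model of acetonitrile no lower member can be named.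

How often such an estimate holds was counted on some computed cases of the class; for further cases it may hold less often.

A basis as small as def2-SVP describes oxidised sulfur poorly. On the same geometries the more reliable ωB97M-V/def2-TZVP gives gas-phase reaction energies of -32.3 kcal/mol for the trifluoromethyl member and -32.1 kcal/mol for the cyclopropyl member. By those values the two reaction energies are too close to rank.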